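A: Start with the reactant, `C[C@H:3]([C:4](C1CC1)=[O:7])[Si:6](C)(C)C`. C3 bears a methyl group, a hydrogen and Si6, and Si6 carries three methyl groups of its own. Next to C3 stands C4, the carbonyl carbon, with O7 on one side and a cyclopropyl ring of three carbons on the other.

B: And the silicon and the oxygen? How are they related as drawn?

A: Si6 and O7 are the two ends of a chain of four atoms: Si6, C3, C4, O7. Nothing joins them directly in the reactant.

B: What has to happen to them?

A: The step as drawn is `C[C@H:3]([C:4](C1CC1)=[O:7])[Si:6](C)(C)C>>C/[CH:3]=[C:4](/C1CC1)[O:7][Si:6](C)(C)C`. The Si6-O7 bond forms and Si6-C3 breaks. C3-C4 gains double-bond character, and C4-O7 drops to a single bond. Si6 ends up on oxygen, and C3 keeps its methyl and its hydrogen.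

B: Where is the fork, if both paths make and break those same bonds?

A: In the alkene that results. On one path, the reactant above leads to the Z-alkene, `C/[CH:3]=[C:4](\[O:7][Si:6](C)(C)C)C1CC1`, with the methyl on C3 on the same side as O7. The other path, drawn from the reactant's mirror image, `C[C@@H:3]([C:4](=[O:7])C1CC1)[Si:6](C)(C)C`, leads to the E-alkene, `C/C=C(/O[Si](C)(C)C)C1CC1`, with that methyl on the same side as the cyclopropyl ring. The configuration drawn at C3 is arbitrary: either enantiomer can take either path.

B: The methyl has a different neighbour in each alkene. What would one expect from the structures alone?

A: The forecaster pictured Si6 bridging C3 and O7 in both transition states. It reasoned that the methyl on C3 and the cyclopropyl ring on C4 would be forced toward one plane as the double bond developed. On the way to the E-alkene, the methyl should press against the cyclopropyl ring. On the way to the Z-alkene, the methyl should sit on the side of O7 and find room there. It reasoned that an oxygen would be smaller in that plane than a cyclopropyl ring. The forecaster expected that the Z-alkene path would have the lower barrier. The forecaster guessed a figure for the gap as well.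

B: Now the barriers.

A: The level is ωB97M-V/def2-TZVP//B3LYP-D3(BJ)/def2-SVP in the gas phase and the energies are given in electronic energy, unless something else is named; a barrier is counted from the reactant at its lowest located minimum. The blind forecast that the Z-alkene path would have the lower barrier does not hold: the barrier in electronic energy above the reactant at its lowest located minimum at ωB97M-V/def2-TZVP//B3LYP-D3(BJ)/def2-SVP in the gas phase on the Z-alkene path, 33.9 kcal/mol, is higher than that on the E-alkene path, 28.9 kcal/mol.

B: And the size of the gap?

A: The blind forecast of 1.5 kcal/mol for the gap by which the Z-alkene path would lie below the other, both barriers taken in electronic energy above the reactant at its lowest located minimum at ωB97M-V/def2-TZVP//B3LYP-D3(BJ)/def2-SVP in the gas phase, came out 6.5 kcal/mol too large.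

B: Stated for the two paths on their own terms?

A: The calculation finds that the barrier in electronic energy above the reactant at its lowest located minimum at ωB97M-V/def2-TZVP//B3LYP-D3(BJ)/def2-SVP in the gas phase of the E-alkene path lies 5.0 kcal/mol below that of the Z-alkene path. The E-alkene path is favoured over the Z-alkene path, of the paths computed.

B: What about the overall step, from reactant to alkene?

A: For the two alkenes, the reaction energy in electronic energy between the separate, relaxed molecules of the two sides at ωB97M-V/def2-TZVP//B3LYP-D3(BJ)/def2-SVP in the gas phase on the Z-alkene path, -8.6 kcal/mol, and that on the E-alkene path, -7.6 kcal/mol, are about the same.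

B: Then the transition states themselves. What can be said of them?

A: One convention for that: by bond order is meant the Wiberg bond order in the IAO basis, at B3LYP-D3(BJ)/def2-SVP. The transition state is central in both paths. On the two bonds at silicon in the E-alkene path, at the E-alkene transition state, Si6-C3 and Si6-O7 are about equally far along.

B: And set side by side, bond by bond?

A: The two paths are about the same in the mean share of their change in bond order that the two forming and breaking bonds have made, the share of its change in bond order that Si6-O7 has made, the share of its change in bond order that Si6-C3 has made and the synchronicity, all at the transition state.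

B: One more look at the gap, with the method that gave the geometries.

A: With that method, the barrier in electronic energy above the reactant at its lowest located minimum at B3LYP-D3(BJ)/def2-SVP in the gas phase on the E-alkene path, 32.2 kcal/mol, is lower than that on the Z-alkene path, 37.4 kcal/mol.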